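Let us put the step on the board, colleagues, and read it slowly: `CC[S:5](=O)CC.C[C@:6]1(C(F)(F)F)[O:8][O:2]1>>CC[S:5](=O)(CC)=[O:8].C[C:6](C(F)(F)F)=[O:2]`. The forecaster thought that one oxygen atom would pass directly from the three-membered ring to the sulfur. The step drawn here, read from left to right, is an oxidation of a sulfoxide to a sulfone by a dioxirane. Partner A is `CC[S:5](=O)CC`, which bears S5, and partner B is `C[C:6]1(C(F)(F)F)[O:8][O:2]1`, which bears O2, C6 and O8.

Let us read what is drawn before we go on. Three atoms make up the ring of partner B: C6, O2 and O8. C6 also bears a methyl group and the trifluoromethyl group. S5 in partner A bears two ethyl groups and one oxygen atom. On the right of the arrow S5 bears O8 as a second oxygen atom, and C6 is doubly bonded to O2. So S5-O8 forms, O8-O2 breaks, O8-C6 breaks, and O2-C6 rises to a double bond.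

Now we follow the forecaster's line of thought, with nothing but these drawings in hand. The forecaster pictured S5 as the nucleophile, with its lone pair reaching toward O8. The forecaster reasoned that the trifluoromethyl group on C6 would pull electron density from the ring and make the peroxide oxygens more electrophilic. That pull should lower the barrier. The forecaster argued that a sulfoxide would be a weaker nucleophile than a sulfide because its existing oxygen would withdraw density, and that this should raise the barrier somewhat. The forecaster concluded that these two effects would balance, and it guessed a barrier above the complex of the two partners from that balance. The forecaster expected a strongly exothermic step because a very strong carbon-oxygen double bond would form. The forecaster reasoned that such a step should have an early transition state. At that point S5-O8 should be only partly formed. The forecaster argued that O8-C6 would break mainly after the transition state, so that bond should be hardly lengthened there. The forecaster guessed a distance for each of these two bonds.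

Now we let the calculation speak. What follows is enthalpy at ωB97M-V/def2-TZVP on geometries from B3LYP-D3(BJ)/def2-SVP in the gas phase, with each barrier counted from the complex of the two partners, wherever nothing else is named. How high is the climb? The calculation gives a barrier that comes to 11.5 kcal/mol in enthalpy above the complex of the two partners at ωB97M-V/def2-TZVP//B3LYP-D3(BJ)/def2-SVP in the gas phase. The blind forecast of 13.0 kcal/mol for the barrier in enthalpy above the complex of the two partners at ωB97M-V/def2-TZVP//B3LYP-D3(BJ)/def2-SVP in the gas phase was 1.5 kcal/mol too high, which counts as a hit. The path as a whole comes to a reaction energy of -78.2 kcal/mol in enthalpy between the minima at the two ends of the path at ωB97M-V/def2-TZVP//B3LYP-D3(BJ)/def2-SVP in the gas phase.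

The frontier levels are next on the board. Partner A contributes the HOMO of partner A at -6.0 eV at B3LYP-D3(BJ)/def2-SVP, and partner B contributes the LUMO of partner B at -1.4 eV at B3LYP-D3(BJ)/def2-SVP. The gap from the HOMO of partner A to the LUMO of partner B at B3LYP-D3(BJ)/def2-SVP, 4.6 eV, is smaller than the gap from the HOMO of partner B to the LUMO of partner A at B3LYP-D3(BJ)/def2-SVP, 9.1 eV. What does it cost to bring each partner into its shape at the saddle point? The electronic distortion energy of partner B at B3LYP-D3(BJ)/def2-SVP in the gas phase, 12.8 kcal/mol, is larger than that of partner A, 2.8 kcal/mol. Against that stands an electronic interaction energy of -22.5 kcal/mol between the two distorted partners at the transition state at B3LYP-D3(BJ)/def2-SVP in the gas phase.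

Let us draw the saddle point itself, starting with the new bond. The optimised structure has an S5-O8 distance of 2.33 Å at the transition state. The forecast of 2.05 Å for S5-O8 was 0.28 Å too short. For comparison, the path ends with an S5-O8 distance of 1.48 Å at the product end of the path. We move to the ring, and take its carbon side. Here we write down an O8-C6 distance of 1.38 Å at the reactant end of the path and then an O8-C6 distance of 1.39 Å at the transition state. On this ring bond, the forecast of 1.46 Å for O8-C6 was 0.07 Å too long, which counts as a hit. The peroxide side of the ring has an O8-O2 distance of 1.50 Å at the reactant end of the path and then an O8-O2 distance of 1.75 Å at the transition state.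

Which motions carry the atoms across the saddle? The computed structure has a single imaginary frequency of 204i cm-1. Of the stretching of the three forming and breaking bonds in the imaginary mode, S5-O8 makes up 57%, and of the stretching of the three forming and breaking bonds in the imaginary mode, O8-O2 makes up 43%.

We need two more columns on the board. The bond orders are of Wiberg's kind, in the IAO basis and the charges are IAO charges, at B3LYP-D3(BJ)/def2-SVP. Let us begin with the atoms. S5 carries 1.03 e on S5 at the reactant end of the path and then 1.20 e on S5 at the transition state. O2 carries -0.22 e on O2 at the reactant end of the path and then -0.35 e on O2 at the transition state. Now the bonds. At the saddle point we write S5-O8 with a bond order of 0.21, O8-O2 with a bond order of 0.63 and O8-C6 with a bond order of 0.92. Along the path the bonds change in one stage. O8-O2 is further along than S5-O8 at the transition state, and at the transition state, O8-O2 is further along than O8-C6. Let us put the percentages beside each other. S5-O8 has made 18% of its change in bond order at the transition state, and O8-O2 has made 34% of its change in bond order. O8-C6 has made 2% of its change in bond order. The three forming and breaking bonds have made 18% of their change in bond order on average. The blind forecast that the transition state would be early holds: the transition state is early.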